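`CC(C)[N:8]=[N+:7]=[N-:2].C[C:3]#[CH:1]>>CC(C)[n:8]1[n:7][n:2][cH:1][c:3]1C`

`COc1ccc([N:8]=[N+:7]=[N-:2])cc1.C[C:3]#[CH:1]>>COc1ccc(-[n:8]2[n:7][n:2][cH:1][c:3]2C)cc1`

The two reactions shown share their class: either one, taken from left to right as drawn, is a 1,3-dipolar cycloaddition of an azide to an alkyne.

The single change between the two reactions is the group on N8: an isopropyl group in the isopropyl member, a 4-methoxyphenyl group in the 4-methoxyphenyl member. The left-hand side of each reaction holds two separate molecules: an organic azide, with its nitrogen chain of N8, N7 and N2, and an alkyne, whose triple bond joins C3 to C1. The right-hand side holds one molecule, with a five-membered ring of N8, N7, N2, C1 and C3. In both members this ring has two bonds that the left-hand side does not have, N8-C3 and N2-C1. No link between labelled atoms is gone: N8-N7, N7-N2 and C3-C1 stay as ring bonds, while the azide's drawn double bonds, the triple bond and the formal charges on N7 and N2 are gone. The changed group sits directly on N8, an atom whose bonds change, on both sides of each reaction: at the end of the azide chain on the left, and on the ring nitrogen bonded to C3 on the right. N8 carries the central carbon of the isopropyl group, or a benzene ring carbon with the methoxy group para to it.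

For both members the reaction energy is taken between the separate, relaxed molecules of the two sides, right-hand side less left-hand side; the same structures, those optimised at B3LYP-D3(BJ)/def2-SVP, are used at both levels; two reaction energies within 1.0 kcal/mol of each other are too close to call; otherwise the more negative one is named as the lower; neither the kind of energy nor the medium changes: each number is an electronic reaction energy in the gas phase.

Taken at B3LYP-D3(BJ)/def2-SVP, the reaction energy is -73.9 kcal/mol in the isopropyl member's case and -70.2 kcal/mol in the 4-methoxyphenyl member's: the isopropyl member is lower in reaction energy by 3.7 kcal/mol.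

At B3LYP-D3(BJ)/def2-TZVP the isopropyl member shows a reaction energy of -65.8 kcal/mol, the 4-methoxyphenyl member one of -63.2 kcal/mol; the isopropyl member's reaction energy is the lower of the two, by 2.6 kcal/mol.

The difference, the 4-methoxyphenyl member's reaction energy less the isopropyl member's, is itself a reaction energy: that of a formal exchange, the 4-methoxyphenyl member's reaction run forwards and the isopropyl member's run backwards.

The shifts from B3LYP-D3(BJ)/def2-SVP to B3LYP-D3(BJ)/def2-TZVP are +8.1 kcal/mol (the isopropyl member) and +7.0 kcal/mol (the 4-methoxyphenyl member); that takes the difference from +3.7 kcal/mol to +2.6 kcal/mol: a change of 1.1 kcal/mol.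

The count for this class covers 420 pairs built from 327 reactions: the median sizes are 8.3 kcal/mol for the shift of a reaction energy and 0.5 kcal/mol for the change of a difference; in eight pairs out of ten the change stays at 0.9 kcal/mol or less; a lower member can be named at B3LYP-D3(BJ)/def2-SVP in 264 pairs: at B3LYP-D3(BJ)/def2-TZVP the same member is lower in 236, the other in none, and the call is too close in 28; this pair was itself counted.

If the pair is a new one of this class, carry the difference at B3LYP-D3(BJ)/def2-SVP over unchanged; eight times out of ten the difference at B3LYP-D3(BJ)/def2-TZVP lies within 0.9 kcal/mol of that; of the 264 ranked pairs the ranking survives in 236; the 0.5 kcal/mol of a difference compares with 8.3 kcal/mol for a reaction energy on its own: at least double; the counts compare one setting with the other and give no verdict on either level.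

For this pair the rule is off by 1.1 kcal/mol, a miss outside the 0.9 kcal/mol that covers eight pairs in ten; the isopropyl member stays the lower member, at B3LYP-D3(BJ)/def2-SVP and at B3LYP-D3(BJ)/def2-TZVP.

How often such an estimate holds was counted on some computed cases of the class; for further cases it may hold less often.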